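Let us put the whole reaction on the board and read the changing bonds off it: `C=C[CH:2]=[C:6]=O.CCO[CH:5]=[CH2:8]>>C=C[C@H:2]1[C:6](=O)[CH2:8][C@@H:5]1OCC`. A ketene bearing a vinyl group meets an ethyl vinyl ether, and a four-membered ring with a carbonyl group comes out. The bonds that form are C2-C5 and C6-C8. Partner A is `C=C[CH:2]=[C:6]=O`, which bears C2 and C6, and partner B is `[CH2:8]=[CH:5]OCC`, which bears C5 and C8. We keep in mind that at the reactant end of the path the two partners lie side by side in one complex.

Atom by atom, the IAO charge, at B3LYP-D3(BJ)/def2-SVP, in e at the reactant end of the path, then at the transition state, then at the product end: C2 -0.35, -0.30, -0.20; C6 0.43, 0.32, 0.39; C8 -0.37, -0.31, -0.32; C5 0.06, 0.16, 0.11.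

C6 is the central carbon of the ketene, held between the oxygen and C2, and in the calculation the largest shift toward negative charge among the labelled atoms on the way to the transition state is C6's: 0.11 e. The ethoxy group and the alkene carbons C5 and C8 make up the other molecule, and for it as a whole we find that partner B as a whole bears a net charge of +0.34 e at the transition state: it has given up that much negative charge to the other partner.

Once more in the order reactant end of the path, transition state, product end, the bonds that change have these Wiberg orders (IAO basis, at B3LYP-D3(BJ)/def2-SVP): C2-C5 0.00, 0.11, 0.93; C6-C8 0.01, 0.55, 0.96; C2-C6 1.64, 1.42, 0.92; C8-C5 1.88, 1.33, 0.98.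

C8 is the methylene end of the vinyl ether, and C5 is the alkene carbon that carries the ethoxy oxygen; C2 is the ketene carbon that carries the vinyl group. For these two ring-closing contacts the computed picture is that among the bonds that form or break the one furthest along at the transition state is C6-C8, which forms, at 57% of its change in bond order; the one least far along is C2-C5, which forms, at 12%. Over the bonds that form or break (C2-C5 and C6-C8), and not over those that only change their order, the synchronicity at the transition state comes to 0.34; at 1 all of them would have gone through the same share of their change in bond order. The Wiberg orders of an atom's own changing bonds, summed at the reactant end of the path, then at the transition state, then at the product end: C6 (C6-C8 and C2-C6): 1.65, 1.97, 1.88, with a value at the transition state that is neither its lowest nor its highest by as much as 0.10.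

From the ketene and the vinyl ether up to the saddle point of the ring closure, we arrive at a barrier of 16.4 kcal/mol in electronic energy above the separated molecules at ωB97M-V/def2-TZVP//B3LYP-D3(BJ)/def2-SVP in the gas phase.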